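Which bonds are made and broken in `C[C@@H:1]1[C:6](=O)[CH:3]=[C:5]1c1cccnc1>>C/[CH:1]=[C:5](/c1cccnc1)[CH:3]=[C:6]=O`? I count the labels. C6-C1 breaks, and I find no new sigma bond between atoms that start apart. The rest is a change of bond order across the same skeleton. I commit to that and read the reactant. C1, C6, C3 and C5 make a four-membered ring. C1 carries the methyl group. C6 carries the carbonyl oxygen. C3 carries a hydrogen. C5 carries the pyridine ring. Now the product. The ring is gone. C5-C1 rises to a double bond. C3-C5 drops to a single bond. C6-C3 rises to a double bond. C6 now holds two double bonds, one to oxygen and one to C3. As drawn, from left to right, this step is an electrocyclic ring opening of a cyclobutenone to a vinylketene.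

I have the connectivity, so I move to the energy. How high is the saddle point? Does the product lie above or below the reactant? How far do those numbers differ from level to level? What follows is electronic energy at B3LYP-D3(BJ)/def2-SVP in the gas phase wherever nothing else is named, with each barrier counted from the reactant at its lowest located minimum. The saddle point and the minima on both sides were optimised at B3LYP-D3(BJ)/def2-SVP, and every other level here is a single point on those geometries.

I start with the geometry's own level. The calculation gives a barrier above the reactant at its lowest located minimum, in electronic energy at B3LYP-D3(BJ)/def2-SVP in the gas phase that comes to 28.4 kcal/mol. For the two ends of the step I have a reaction energy between the reactant and the product, each at its lowest located minimum, in electronic energy at B3LYP-D3(BJ)/def2-SVP in the gas phase that comes to -0.4 kcal/mol.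

Next I swap the functional and keep the basis set. The saddle point now stands at a barrier above the reactant at its lowest located minimum, in electronic energy at PBE0-D3(BJ)/def2-SVP//B3LYP-D3(BJ)/def2-SVP in the gas phase that comes to 31.2 kcal/mol. The two ends of the step are separated by a reaction energy between the reactant and the product, each at its lowest located minimum, in electronic energy at PBE0-D3(BJ)/def2-SVP//B3LYP-D3(BJ)/def2-SVP in the gas phase that comes to 4.0 kcal/mol. I note the shift for this saddle point: from B3LYP-D3(BJ)/def2-SVP to PBE0-D3(BJ)/def2-SVP//B3LYP-D3(BJ)/def2-SVP the barrier, counted from the reactant at its lowest located minimum, rises by 2.8 kcal/mol; both barriers are in electronic energy in the gas phase.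

Now I keep that functional and change the basis set. For the saddle point I get a barrier above the reactant at its lowest located minimum, in electronic energy at PBE0-D3(BJ)/def2-TZVP//B3LYP-D3(BJ)/def2-SVP in the gas phase that comes to 29.9 kcal/mol. The two ends of the step show a reaction energy between the reactant and the product, each at its lowest located minimum, in electronic energy at PBE0-D3(BJ)/def2-TZVP//B3LYP-D3(BJ)/def2-SVP in the gas phase that comes to 2.3 kcal/mol. One comparison remains, back to the geometry's own level: from B3LYP-D3(BJ)/def2-SVP to PBE0-D3(BJ)/def2-TZVP//B3LYP-D3(BJ)/def2-SVP the barrier, counted from the reactant at its lowest located minimum, rises by 1.5 kcal/mol; both barriers are in electronic energy in the gas phase.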